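Which bonds change when this amine borane meets this imine?

Take the drawing as it stands, with the groups on the reacting atoms in view: `Fc1ccc([NH2+:9][BH3-:7])cc1.C/[CH:6]=[N:2]/C>>Fc1ccc([NH:9][BH2:7])cc1.C[CH2:6][NH:2]C`. The step drawn here, read from left to right, is a transfer of two hydrogens from an amine borane to an imine.

On the left, N9 carries a phenyl ring with a fluorine para to it, two hydrogens, H9 among them, and the boron B7. B7 carries three hydrogens, H7 among them. The drawing puts a formal positive charge on N9 and a formal negative charge on B7. In the imine, C6 bears a methyl group and one hydrogen, N2 bears a methyl group, and C6 and N2 share a double bond.

Now the changes. H7 passes from B7 to C6: B7-H7 breaks and H7-C6 forms. H9 passes from N9 to N2: H9-N9 breaks and H9-N2 forms. C6-N2 drops to a single bond. On the right, both formal charges are gone, B7 has two hydrogens and N9 has one beside its ring. The other product is an amine in which N2 carries the former H9, a methyl group and an ethyl group, whose methylene carbon is C6.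

The structures are the gas-phase ones throughout, and a solvent model is laid on them in single-point calculations; the zero of every barrier is the separated molecules; barriers are told in electronic energy, at B3LYP-D3(BJ)/def2-SVP. This step's barrier stands at 2.2 kcal/mol in the gas phase and at 6.7 kcal/mol in a conductor-like polarizable continuum model of acetonitrile; the shift with the change of medium is +4.5 kcal/mol. In the class as counted, 117 steps, a median shift of +9.4 kcal/mol is found, and a span of +6.9 kcal/mol to +11.1 kcal/mol for eight of ten; this step, itself counted, lies below that span. If a further step of this class is in question, its barrier in the gas phase plus 9.4 kcal/mol stands for the one in the conductor-like model of acetonitrile, in most cases within 2.5 kcal/mol, the span's greatest distance from the median; the margin takes up the spread of the shift: how near a continuum model comes to a real solvent is another matter. For the step at hand, 2.2 kcal/mol plus 9.4 kcal/mol gives 11.6 kcal/mol, while the conductor-like model of acetonitrile gives 6.7 kcal/mol; the gap, 4.9 kcal/mol, lies outside the margin; with nothing added the gap would be 4.5 kcal/mol: on this step the rule does worse than leaving the barrier as it is.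

How often such an estimate holds was counted on some computed cases of the class; for further cases it may hold less often.

With the geometries unchanged, a better level, ωB97M-V/def2-TZVP, gives this step a gas-phase barrier of 9.9 kcal/mol.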